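`N[O:9][CH2:1][CH:8](N)[NH:7]N`

Student: What happens to the bonds along the path of this step, and how high is its barrier?

Tutor: Start with what is drawn. C1 is a methylene carbon that carries O9, and O9 bears an amino group. Next to it sits C8, which carries one hydrogen, a spectator amino group and N7, and N7 bears an amino group of its own. The step as drawn is `N[O:9][CH2:1][CH:8](N)[NH:7]N>>N[O:9][CH:8](N)[CH2:1][NH:7]N`.

Compare the two sides and four changes appear. C1-O9 breaks and C8-N7 breaks. C1-N7 forms and C8-O9 forms. O9 ends up on C8 and N7 ends up on C1, while the amino groups on O9, on N7 and on C8 all keep their places. C8 begins with two nitrogens attached and finishes with a nitrogen and an oxygen, and C1 exchanges its oxygen for a nitrogen. No hydrogen changes its partner, and the carbon-carbon bond is drawn as a single bond on both sides. At the transition state the reacting atoms C1, N7, C8 and O9 form a ring of four atoms.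

What could be foreseen from this alone? The forecaster expected a double migration through a single bridged transition state. Both migrating atoms would have to be partly bonded to both carbons at once. The forecaster reasoned that no intermediate would relieve this arrangement, so the barrier should be high.

The unsymmetrical substitution was expected to decide the timing. The forecaster reasoned that the amino group on C8 could support positive charge at C8. Loosening C8-N7 should then be the cheapest way to begin. O9 would then swing toward C8, and N7 would complete its transfer to C1 as C1-O9 gave way. The forecaster concluded that C8-N7 would change before C8-O9. The forecaster thought that this one loosening would dominate the first stretch of the path, and that the other three changes would come afterwards. The path should therefore run in two stages through its one transition state. The forecaster judged the reaction to be roughly thermoneutral or mildly favourable, so the transition state should be central.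

Now to the calculation, with its conventions first. The level is B3LYP-D3(BJ)/def2-SVP in the gas phase and the energies are given in electronic energy, unless something else is named; a barrier is counted from the minimum at the reactant end of the path. The bond orders are of Wiberg's kind, in the IAO basis and the charges are IAO charges.

Where do the atoms stand close to the start of the stretch in which the bonds change? Read the two bonds that must form beside the two that must break.

2% into the stretch of the path in which the bonds change, the electronic energy at B3LYP-D3(BJ)/def2-SVP in the gas phase stands at 17.0 kcal/mol above the minimum at the reactant end of the path; C1-N7 is 2.31 Å long (bond order 0.04), C8-O9 is 2.49 Å long (0.03), C1-O9 is 1.45 Å long (0.92), C8-N7 is 1.72 Å long (0.82).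

The next thing to locate is the top of the climb. The transition state lies at 40% of the stretch of the path in which the bonds change. The blind forecast that the transition state would be central holds: judged by how far the bond changes have come, the transition state is central.

And how high is that top? The calculation arrives at a 70.4 kcal/mol barrier in electronic energy above the minimum at the reactant end of the path at B3LYP-D3(BJ)/def2-SVP in the gas phase. Beside it stands a 77.1 kcal/mol barrier in electronic energy above the minimum at the reactant end of the path at ωB97M-V/def2-TZVP//B3LYP-D3(BJ)/def2-SVP in the gas phase. Regarding the height, the blind forecast of 50.0 kcal/mol for the barrier in electronic energy above the minimum at the reactant end of the path at B3LYP-D3(BJ)/def2-SVP in the gas phase came out 20.4 kcal/mol too low.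

Now to the sequence of the bonds, your other question. Each of the four bonds has its own mark on the path. Take the two on C8 as one pair: C8-N7 is half changed at 29% of the stretch of the path in which the bonds change, and C8-O9 is half changed at 76% of that stretch. The two on C1 make up the other pair: C1-O9 is half changed at 32% of that stretch, and C1-N7 is half changed at 42% of that stretch.

For the pair on C8, the blind forecast that C8-N7 would change before C8-O9 along the path holds: along the path C8-N7 changes before C8-O9. Set the other two bonds against C8-O9 as well. Along the path C1-O9 changes before C8-O9, and along the path C1-N7 changes before C8-O9.

How many stages does the path have? The blind forecast that the path would run in two stages does not hold: along the path the bonds change in one stage.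

It also helps to compare the two forming bonds at the saddle point itself. C1-N7 is further along than C8-O9 at the transition state.

Beyond the saddle point, what links O9 to C1, and what links it to C8? Look at N7 in the same way, with its two carbons side by side.

74% into the stretch of the path in which the bonds change, the electronic energy at B3LYP-D3(BJ)/def2-SVP in the gas phase stands at 33.8 kcal/mol above the minimum at the reactant end of the path; C1-N7 is 1.46 Å long (bond order 0.96), C8-O9 is 2.18 Å long (0.45), C1-O9 is 2.46 Å long (0.02), C8-N7 is 2.37 Å long (0.07).

The point at 74% of that stretch is not the path's end: its energy stands 37.1 kcal/mol above the minimum at the product end of the path.

The step has a reaction energy of -3.3 kcal/mol in electronic energy between the minima at the two ends of the path at B3LYP-D3(BJ)/def2-SVP in the gas phase.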